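Six reacting atoms make a ring at the saddle point of this step: `[CH2:6]=[CH2:1].NC(=O)/[C:8](=[N:4]/[H])[OH:9]>>NC(=O)[C:8]#[N:4].[CH3:6][CH2:1][OH:9]`. I walk round that ring: C6, C1, O9, C8, N4, H4, and back to C6.

I read the partners. In `[H]/[N:4]=[C:8](\[OH:9])C(N)=O`, C8 carries O9 and an amide group, and it has a double bond to N4. N4 carries H4. In `[CH2:6]=[CH2:1]`, a double bond joins C1 and C6.

Now I commit to the changes. Two bonds form: C6-H4 and C1-O9. Two bonds break: H4-N4 and O9-C8. C1-C6 drops to a single bond. C8-N4 is drawn double on one side and triple on the other. So H4 ends on C6, and O9 ends on C1. The drawn products are `N#CC(N)=O` and `CCO`.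

That settles the structures. Three questions stay open. What does a change of level do to the barrier? How high is the barrier at each level? What is the reaction energy at each level?

The saddle point and the minima on both sides were optimised at B3LYP-D3(BJ)/def2-SVP. I keep those structures. The other two levels are single points on them. The level is B3LYP-D3(BJ)/def2-SVP in the gas phase and the energies are given in electronic energy, unless something else is named; a barrier is counted from the separated molecules.

I take the shifts now. I start with the level that has the same basis set.

Set against B3LYP-D3(BJ)/def2-SVP, B3LYP/def2-SVP//B3LYP-D3(BJ)/def2-SVP raises the barrier, counted from the separated molecules, by 4.2 kcal/mol, both in electronic energy in the gas phase.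

Next I change both the functional and the basis set.

Set against B3LYP-D3(BJ)/def2-SVP, ωB97M-V/def2-TZVP//B3LYP-D3(BJ)/def2-SVP raises the barrier, counted from the separated molecules, by 5.8 kcal/mol, both in electronic energy in the gas phase.

Now I write down the barriers themselves, in the same order. In the calculation, with the saddle point and the minima on both sides kept as optimised at B3LYP-D3(BJ)/def2-SVP, the barrier in electronic energy above the separated molecules in the gas phase comes to 61.5 kcal/mol at B3LYP-D3(BJ)/def2-SVP, 65.7 kcal/mol at B3LYP/def2-SVP and 67.3 kcal/mol at ωB97M-V/def2-TZVP.

The saddle point is done. I turn to the two sides of the reaction and keep the same order of levels.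

I begin with a reaction energy in electronic energy between the separate, relaxed molecules of the two sides at B3LYP-D3(BJ)/def2-SVP in the gas phase that comes to 11.8 kcal/mol. Then I note a reaction energy in electronic energy between the separate, relaxed molecules of the two sides at B3LYP/def2-SVP//B3LYP-D3(BJ)/def2-SVP in the gas phase that comes to 10.8 kcal/mol. My final entry is a reaction energy in electronic energy between the separate, relaxed molecules of the two sides at ωB97M-V/def2-TZVP//B3LYP-D3(BJ)/def2-SVP in the gas phase that comes to 8.6 kcal/mol.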